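Which bonds change in this step, and what margin belongs on a further step of its class? The reactant `CCO[CH2:7][C:3][Cl:8]` has an ethoxy group on C7, beside two hydrogens, H7 among them, and C7 is bonded to C3, which carries a chlorine, Cl8. The product is `CCO/[CH:7]=[CH:3]/[Cl:8]`. As drawn, from left to right, this step is a 1,2-shift of hydrogen in a singlet carbene. In the reactant, C3 is the carbene carbon: it has two bonds, to C7 and to Cl8, and holds no hydrogen. The product is an enol ether whose second alkene carbon bears the chlorine, with the ethoxy oxygen and Cl8 drawn on opposite sides of the double bond. H7 passes from C7 to C3: the H7-C7 bond breaks and the H7-C3 bond forms. C7-C3 rises to a double bond. On the product side, C7 carries the ethoxy oxygen and one hydrogen, and C3 carries Cl8 and the former H7. Both levels are run on one set of geometries, from B3LYP-D3(BJ)/def2-SVP; the energies are electronic, in the gas phase; by reaction energy is meant the difference between the reactant and the product, each at its lowest located minimum. The reaction energy of this step is -63.0 kcal/mol at M06-2X/def2-TZVP, -60.3 kcal/mol at ωB97M-V/def2-TZVP: the reaction energy shifts by +2.7 kcal/mol. Within the class, over 117 counted steps, the shift has its median at +2.5 kcal/mol; +1.8 kcal/mol to +3.1 kcal/mol holds eight of ten; among those counted, this step lies inside that span. With a further step of this class in hand, the reaction energy at ωB97M-V/def2-TZVP is estimated as the one at M06-2X/def2-TZVP plus 2.5 kcal/mol; the margin is 0.7 kcal/mol, as far as that span reaches from the median; such a margin covers the move from one level to the other and says nothing of the error left at the second. For this step the rule yields -63.0 kcal/mol plus 2.5 kcal/mol, that is -60.5 kcal/mol; at ωB97M-V/def2-TZVP the calculation gives -60.3 kcal/mol, a gap of 0.2 kcal/mol, inside the margin.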